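A: The problem: `[H]/N=[C:9](\[O:1]N)[O:5][CH2:7]C>>C[CH2:7][O:1]N.N=[C:9]=[O:5]`. How high is the barrier of this step, and is its transition state early, central or late? The level is B3LYP-D3/TZVP in the gas phase and the energies are given in electronic energy, unless something else is named; a barrier is counted from the reactant as the data set optimised it on its own. The RGD1 data set reports no path followed from this saddle point at a DFT level; it assigned the saddle point to this reaction with a trained classifier; the energies, at B3LYP-D3/TZVP, are the set's own, and the bond orders and charges are ours, at B3LYP-D3(BJ)/def2-SVP on the set's geometries.

B: Read me the structures.

A: In the reactant, C9 carries an imine nitrogen and two oxygens. O1 bears an amino group. O5 bears the ethyl group through its methylene carbon C7. On the product side the ethyl group sits on O1, and C9 keeps only the nitrogen and O5, each drawn with a double bond.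

B: So which bonds change?

A: C7-O1 forms. C7-O5 breaks. C9-O1 breaks. C9-O5 rises to a double bond.

B: And the reacting atoms?

A: O1, C9, O5 and C7 close a ring of four atoms at the saddle point. The ethyl carbon sits between the two oxygens that C9 holds.

B: How far is C7 from each oxygen there, and how long is the bond that releases O1?

A: The calculation gives 2.14 Å for C7-O1 and 2.23 Å for C7-O5 and 1.56 Å for C9-O1 at the transition state.

B: Distances alone do not tell me what remains of each bond. What are the bond orders?

A: A word on the scheme: bond orders are Wiberg bond orders in the IAO basis and charges are IAO charges, at B3LYP-D3(BJ)/def2-SVP on the data set's geometries. At the methylene carbon the calculation gives C7-O1 with a bond order of 0.31 at the transition state and C7-O5 with a bond order of 0.32. At the central carbon it gives C9-O1 with a bond order of 0.68 and C9-O5 with a bond order of 1.40.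

B: What share of its own change has each forming or breaking bond made?

A: For the ethyl carbon: C7-O1 has made 32% of its change in bond order, and C7-O5 has made 65% of its change in bond order. For the other breaking bond: C9-O1 has made 31% of its change in bond order.

B: Which of the breaking bonds stands out?

A: C7-O5 is further along than C9-O1 at the transition state, and C7-O5 is further along than C7-O1 at the transition state.

B: With C7 held by two partial bonds, does charge build up on it?

A: The calculation puts -0.01 e on C7 at the transition state, with -0.49 e on O5 and -0.31 e on O1.

B: Then where does the saddle point stand overall?

A: On average the three forming and breaking bonds stand at 43% of their change in bond order. By that count the transition state is central.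

B: Now the energies. How do the two sides compare?

A: The calculation gives a 0.0 kcal/mol reaction energy in electronic energy at B3LYP-D3/TZVP in the gas phase (between the molecules of the two sides, each as the data set optimised it on its own).

B: And the climb?

A: The forward direction has a barrier in electronic energy at B3LYP-D3/TZVP in the gas phase (above the reactant as the data set optimised it on its own) that comes to 60.5 kcal/mol.

B: The way back?

A: It has a reverse barrier of 60.6 kcal/mol in electronic energy at B3LYP-D3/TZVP in the gas phase (above the separate products, each as the data set optimised it on its own).

The answer: a barrier of 60.5 kcal/mol in electronic energy at B3LYP-D3/TZVP in the gas phase (above the reactant as the data set optimised it on its own); a central transition state.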